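`C1CC1[C:2]([CH:6]=[C:7]=[O:1])=[O:4].CO[C:5]#[CH:10]`

A cyclopropyl ring sits on C2, the carbonyl carbon of `[O:1]=[C:7]=[CH:6][C:2](=[O:4])C1CC1`. C2 also carries O4, and it is joined through C6 to the ketene carbon C7, which bears O1. In `[CH:10]#[C:5]OC` a methoxy group sits on the alkyne carbon C5, while the other alkyne carbon, C10, carries a hydrogen. The change as drawn is `C1CC1[C:2]([CH:6]=[C:7]=[O:1])=[O:4].CO[C:5]#[CH:10]>>CO[c:5]1[o:4][c:2](C2CC2)[cH:6][c:7](=[O:1])[cH:10]1`. As drawn, from left to right, this step is a [4+2] cycloaddition of an alpha-oxoketene with an alkyne to a 4H-pyran-4-one.

What has to be known at the outset? Which bonds change. Two bonds must form, O4-C5 and C7-C10. In the drawn product ring, C2-C6 rises to a double bond, while O4-C2 and C6-C7 each drop to a single bond and C5-C10 drops from a triple to a double bond.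

What barrier should one expect from these structures alone? The forecaster reasoned that the central carbons of the ketene partner would already lie near the right geometry. It expected the methoxy group to make C10 the nucleophilic end, matched to an electrophilic C7. It also expected some extra cost from an alkyne that would have to bend at both ends. For the reaction energy, the forecaster reasoned that a ketene double bond and an alkyne pi bond would be traded for two sigma bonds. It expected the conjugated ring of the product to add to the energy released.

Before any figure can mean anything, its terms must be fixed. Barriers are counted from the complex of the two partners; unless something else is named they are given in electronic energy, in the gas phase, at ωB97M-V/def2-TZVP//B3LYP-D3(BJ)/def2-SVP.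

How high is the climb, then? The calculation gives a 16.3 kcal/mol barrier in electronic energy above the complex of the two partners at ωB97M-V/def2-TZVP//B3LYP-D3(BJ)/def2-SVP in the gas phase. The blind forecast of 12.0 kcal/mol for the barrier in electronic energy above the complex of the two partners at ωB97M-V/def2-TZVP//B3LYP-D3(BJ)/def2-SVP in the gas phase came out 4.3 kcal/mol too low.

Is that figure tied to one method? The structures can stay as they are while the method changes. Keeping the structures of the saddle point and of the minima on both sides as B3LYP-D3(BJ)/def2-SVP gave them, the barrier in electronic energy above the complex of the two partners in the gas phase is 11.0 kcal/mol at B3LYP-D3(BJ)/def2-SVP, 9.7 kcal/mol at B3LYP/6-31G(d), 15.9 kcal/mol at ωB97X-D/6-311+G(d,p), 14.8 kcal/mol at ωB97X-D/def2-SVP and 16.3 kcal/mol at ωB97M-V/def2-TZVP.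

How far does each method stand from the one that supplied the geometries? Going from B3LYP-D3(BJ)/def2-SVP to B3LYP/6-31G(d)//B3LYP-D3(BJ)/def2-SVP, in electronic energy in the gas phase, lowers the barrier, counted from the complex of the two partners, by 1.3 kcal/mol. Likewise, going from B3LYP-D3(BJ)/def2-SVP to ωB97X-D/def2-SVP//B3LYP-D3(BJ)/def2-SVP, in electronic energy in the gas phase, raises the barrier, counted from the complex of the two partners, by 3.8 kcal/mol. In the same way, going from B3LYP-D3(BJ)/def2-SVP to ωB97X-D/6-311+G(d,p)//B3LYP-D3(BJ)/def2-SVP, in electronic energy in the gas phase, raises the barrier, counted from the complex of the two partners, by 4.9 kcal/mol.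

How far does a continuum around the reacting pair move the barrier? Going from the gas phase to a conductor-like polarizable continuum model of acetonitrile at B3LYP-D3(BJ)/def2-SVP, in electronic energy, moves the barrier, counted from the complex of the two partners, by 0.7 kcal/mol, which counts as about the same, and going from the gas phase to the SMD (solvation model based on density) continuum model of acetonitrile at B3LYP-D3(BJ)/def2-SVP, in electronic energy, moves the barrier, counted from the complex of the two partners, by 0.8 kcal/mol, which counts as about the same. The other solvent comes next. Here, going from the gas phase to a conductor-like polarizable continuum model of toluene at B3LYP-D3(BJ)/def2-SVP, in electronic energy, moves the barrier, counted from the complex of the two partners, by 0.4 kcal/mol, which counts as about the same, and going from the gas phase to the SMD (solvation model based on density) continuum model of toluene at B3LYP-D3(BJ)/def2-SVP, in electronic energy, moves the barrier, counted from the complex of the two partners, by 0.1 kcal/mol, which counts as about the same.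

Where does the step lead? The calculation arrives at a -61.2 kcal/mol reaction energy in electronic energy between the minima at the two ends of the path at ωB97M-V/def2-TZVP//B3LYP-D3(BJ)/def2-SVP in the gas phase. It also holds a -64.4 kcal/mol reaction energy in electronic energy between the minima at the two ends of the path at B3LYP-D3(BJ)/def2-SVP in the gas phase. The blind forecast of -65.0 kcal/mol for the reaction energy in electronic energy between the minima at the two ends of the path at ωB97M-V/def2-TZVP//B3LYP-D3(BJ)/def2-SVP in the gas phase came out 3.8 kcal/mol too low.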